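Start at the reactant end of the path, before any bond has started to change, with the whole step drawn in labelled form: `COC(=O)C[C:2]1=[CH:5][CH:7]=[CH:3][C@:6]1(C)[C:8](=O)OC>>COC(=O)C[C:2]1=[C:6](C)[C@@H:3]([C:8](=O)OC)[CH:7]=[CH:5]1`. The step drawn here, read from left to right, is a [1,5]-sigmatropic shift of an acyl group around a cyclopentadiene ring.

As a synthetic chemist I read the left-hand structure round its ring. The reactant is a five-membered carbon ring with two double bonds and one saturated ring carbon. Following the labels, the ring atoms run C2, C5, C7, C3, C6 and back to C2. The double bonds are C5-C2 and C3-C7, and the saturated carbon is C6. That atom has four carbon neighbours: the ring atoms C2 and C3, a methyl group, and C8, the carbonyl carbon of a methyl ester group. C6 is the stereocentre of the reactant as drawn.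

Now the atoms on either side of C6. C2 bears a methylene group, and that methylene carries a second methyl ester group. C3 bears one hydrogen, and C5 and C7 each bear one hydrogen as well.

Then comes the change itself. One bond breaks and one forms: C8-C6 breaks and C8-C3 forms, so the ester group passes from C6 to its ring neighbour C3. The ester group stays whole, with C8 keeping both of its oxygens. The methyl group stays on C6, and the side chain stays on C2.

The ring bonds change in the same step. C6-C2 rises to a double bond and C7-C5 rises to a double bond, while C3-C7 drops to a single bond and C5-C2 drops to a single bond.

The product is an isomer of the reactant, again a five-membered carbon ring with two double bonds and one saturated ring carbon. That saturated carbon is now C3, which bears its hydrogen and the ester group and is the stereocentre of the product as drawn. C6 is now a doubly bonded ring carbon bearing the methyl group, and its partner C2 bears the side chain. C5 and C7, the other doubly bonded pair, keep one hydrogen each. So C8 starts on a ring carbon with no hydrogen and ends on a ring carbon with one.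

How far a bond has come means the share that it has made of its change in Wiberg bond order between the path's two ends; energies are electronic, at B3LYP-D3(BJ)/def2-SVP, in the gas phase, counted from the minimum at the reactant end of the path. 27.6 kcal/mol is the barrier, +0.3 kcal/mol the reaction energy. The saddle point in numbers: C8-C3 1.86 Å (bond order 0.46) and C8-C6 1.86 Å (bond order 0.44). On the mean the two forming and breaking bonds have come 50% of their way at the saddle point; the 97 steps of its class computed alike show a median of 50%, eight of ten between 48% and 52%: this step lies inside that span. Of these steps the half with a reaction energy of -1.7 kcal/mol or under has its saddle points at a median of 49%, the other half at 50%: within a point of each other: in this class the two halves do not part; this step is of the half with the higher reaction energies. Over 116 classes computed alike the classes' saddle points lie at a median of 27% in the most downhill third of the classes, by their median reaction energies (-107.7 kcal/mol to -31.9 kcal/mol), of 40% in the middle third and of 51% in the third at the uphill end (-6.0 kcal/mol to +37.8 kcal/mol); this step's class, at -1.7 kcal/mol, stands in the last third; for related steps textbooks know this direction, the more downhill the earlier the saddle point, as the Hammond postulate. On a next step of this step's class allow for 2 points to either side of the class's median: eight of ten or more of its steps lie within that.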